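In `C[N+:10](=[CH2:8])[CH-:3]/[C:9](C)=[C:5](/c1ccccn1)[CH3:7]>>C[N:10]([CH3:8])/[CH:3]=[C:9](/C)[C:5](c1ccccn1)=[CH2:7]`, the bond H7-C8 has to form and the bond H7-C7 has to break. As drawn, from left to right, this step is a [1,6] shift of hydrogen from a methyl group, cis to the dipole on the far carbon of the vinyl group, to the methylene end of a vinyl azomethine ylide, giving an N-methyl-1-aminodiene. The hydrogen H7 leaves C7, a methyl carbon on C5, and arrives at C8, the methylene carbon on N10. The chain from C7 through C5, C9, C3 and N10 to C8 holds six heavy atoms, and the drawn structures ask for changes along all of it. C7-C5 rises to a double bond, and C9-C3 rises to a double bond. C5-C9 drops to a single bond, and N10-C8 drops to a single bond. The reactant carries a positive formal charge on N10 and a negative one on C3. The pyridine ring on C5 and the methyl groups on N10 and C9 stay as drawn.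

How high is the saddle point between these two structures, and does one number describe it? Which kind of energy is being quoted, and from which minimum does the count begin? What follows is electronic energy at ωB97M-V/def2-TZVP on geometries from B3LYP-D3(BJ)/def2-SVP in the gas phase, with each barrier counted from the reactant at its lowest located minimum, wherever nothing else is named. On that footing the calculation arrives at a barrier that comes to 6.8 kcal/mol in electronic energy above the reactant at its lowest located minimum at ωB97M-V/def2-TZVP//B3LYP-D3(BJ)/def2-SVP in the gas phase.

This bare electronic figure opens a series of kinds of energy. With zero-point energy included, the calculation yields a barrier that comes to 5.0 kcal/mol in electronic energy with zero-point energy above the reactant at its lowest located minimum at ωB97M-V/def2-TZVP//B3LYP-D3(BJ)/def2-SVP in the gas phase. Enthalpy comes next, with a barrier that comes to 4.4 kcal/mol in enthalpy above the reactant at its lowest located minimum at ωB97M-V/def2-TZVP//B3LYP-D3(BJ)/def2-SVP in the gas phase. The free energy of activation is the free-energy difference between the transition state and the reactant, the quantity that enters the rate constant of transition-state theory. Treated harmonically, it comes out as a barrier that comes to 5.6 kcal/mol in free energy (harmonic, 1 atm) above the reactant at its lowest located minimum at ωB97M-V/def2-TZVP//B3LYP-D3(BJ)/def2-SVP in the gas phase. The standard state is a further choice, and the other reference gives a barrier that comes to 5.6 kcal/mol in free energy (harmonic, 1 M) above the reactant at its lowest located minimum at ωB97M-V/def2-TZVP//B3LYP-D3(BJ)/def2-SVP in the gas phase. The low vibrational modes admit a treatment of their own, which brings a barrier that comes to 5.5 kcal/mol in free energy (low modes after Grimme, 1 atm) above the reactant at its lowest located minimum at ωB97M-V/def2-TZVP//B3LYP-D3(BJ)/def2-SVP in the gas phase. With that treatment and the other standard state, the result is a barrier that comes to 5.5 kcal/mol in free energy (low modes after Grimme, 1 M) above the reactant at its lowest located minimum at ωB97M-V/def2-TZVP//B3LYP-D3(BJ)/def2-SVP in the gas phase. The same comparison is available at the level of the geometries, where going from electronic energy to free energy (low modes after Grimme, 1 M) at B3LYP-D3(BJ)/def2-SVP in the gas phase lowers the barrier, counted from the reactant at its lowest located minimum, by 1.3 kcal/mol.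

The starting point of the count remains to be examined. The reactant is one molecule. The path has a minimum of its own at the reactant end, and the calculation reports a barrier that comes to 6.8 kcal/mol in electronic energy above the minimum at the reactant end of the path at ωB97M-V/def2-TZVP//B3LYP-D3(BJ)/def2-SVP in the gas phase.

Where does the step lead? The product `C=C(/C(C)=C\N(C)C)c1ccccn1` carries no formal charge. The path shows a reaction energy that comes to -21.0 kcal/mol in electronic energy between the minima at the two ends of the path at B3LYP-D3(BJ)/def2-SVP in the gas phase. The step has a reaction energy that comes to -25.7 kcal/mol in electronic energy between the minima at the two ends of the path at ωB97M-V/def2-TZVP//B3LYP-D3(BJ)/def2-SVP in the gas phase.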